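`C[C:2]1=[C:1](C(F)(F)F)[C@H:8]2CC[C@@H:5]1[C:3]2=[O:6]>>C[C:2]1=[CH:5]CC[CH:8]=[C:1]1C(F)(F)F.[C-:3]#[O+:6]`

`C[C:2]1=[C:1](c2ccccc2)[C@@H:8]2CC[C@H:5]1[C:3]2=[O:6]>>C[C:2]1=[CH:5]CC[CH:8]=[C:1]1c1ccccc1.[C-:3]#[O+:6]`

Taken from left to right as drawn, the one reaction is a cheletropic loss of carbon monoxide from a cyclic ketone to a diene and so is the other.

Study notes, the drawings: in the trifluoromethyl member and the phenyl member alike, the left-hand side is one bicyclic ketone, a six-membered carbon ring bridged across by a single carbonyl carbon. Labels for both: C3 carries O6 and is bonded to the bridgeheads C5 and C8. C1 and C2 share the ring double bond, C2 carries a methyl group, and two methylene carbons link C5 to C8. The right-hand side of each is two molecules: a six-membered ring diene and carbon monoxide, which is C3 and O6.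

What changes is the same in both members. C8-C3 breaks and C5-C3 breaks, which takes the bridge out of the ring. C8-C1 rises to a double bond, C2-C5 rises to a double bond, and C1-C2 drops to a single bond. C3-O6 is drawn as a triple bond on the right, with a formal minus on C3 and a formal plus on O6.

The one group that differs: the trifluoromethyl member has a trifluoromethyl group on C1, and the phenyl member has a phenyl group there. On the left-hand side, that puts the group on an atom whose bonds change and next to C8, which loses its bond to C3. On the right-hand side, the group stands on C1, the inner diene carbon between C8 and C2.

In the solvent model no structure is relaxed again: reactants and products stand as optimised in the gas phase; what is compared throughout is the electronic reaction energy at B3LYP-D3(BJ)/def2-SVP; lower means further towards the negative; at 1.0 kcal/mol or less apart, two reaction energies are too close to call; for both members the reaction energy is taken between the separate, relaxed molecules of the two sides, right-hand side less left-hand side.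

The trifluoromethyl member's reaction energy in the gas phase amounts to 11.4 kcal/mol, the phenyl member's to 14.2 kcal/mol: the trifluoromethyl member is lower in reaction energy by 2.8 kcal/mol.

In a conductor-like polarizable continuum model of toluene the trifluoromethyl member shows a reaction energy of 12.6 kcal/mol, the phenyl member one of 15.5 kcal/mol; the two differ by 2.9 kcal/mol, with the trifluoromethyl member the lower.

Run the phenyl member's reaction forwards and the trifluoromethyl member's backwards, on paper: the energy of that exchange is the phenyl member's reaction energy less the trifluoromethyl member's.

The trifluoromethyl member's reaction energy shifts by +1.2 kcal/mol between the gas phase and the conductor-like model of toluene; the phenyl member's shifts by +1.3 kcal/mol; the difference was +2.8 kcal/mol and becomes +2.9 kcal/mol: a change of 0.1 kcal/mol.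

Within the class (320 counted pairs from 264 reactions), signs aside, the median is 1.3 kcal/mol for a reaction energy's shift and 0.2 kcal/mol for a difference's change, and 0.4 kcal/mol bounds the change in eight pairs out of ten; ranking is possible in the gas phase for 192 pairs: in the conductor-like model of toluene the ranking comes out the same in 178, opposite in none, too close to call in 14; this pair is part of that count.

Looking ahead to the next pair of this class, take the difference as it stands in the gas phase and use that value in the conductor-like model of toluene: eight pairs out of ten stay within 0.4 kcal/mol; of the 192 ranked pairs the ranking survives in 178; for a single reaction energy the median shift is 1.3 kcal/mol, two times the difference's 0.2 kcal/mol or more; agreement between the two settings is counted; the accuracy of the continuum model is a separate matter.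

The rule, applied to this pair, misses by 0.1 kcal/mol, within the 0.4 kcal/mol allowed; in the gas phase as in the conductor-like model of toluene, the lower reaction energy belongs to the trifluoromethyl member.

How often such an estimate holds was counted on some computed cases of the class; for further cases it may hold less often.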